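Read off the drawing `C/[C:8](=[CH:2]/[C:6](C1CC1)=[O:7])[O:9][SiH:4](C)C>>C[C:8](/[CH:2]=[C:6](/C1CC1)[O:7][SiH:4](C)C)=[O:9]`: C8 bears a methyl group and O9, C2 bears one hydrogen and stands between C8 and C6, and C6 bears a cyclopropyl group and O7. As drawn, from left to right, this step is a 1,5-shift of a silyl group between the two oxygens of a silyl enol ether of a 1,3-dicarbonyl compound.

Silicon, Si4, carries one hydrogen and two methyl groups, and in the reactant its fourth bond goes to O9. O9 is the ether oxygen here, singly bonded to both Si4 and C8. O7 is a ketone oxygen, doubly bonded to C6 and bonded to nothing else. The carbon-carbon double bond of the reactant is C2-C8, so going along the chain from O7 to O9 I read a carbonyl group, then an alkene, then the silylated oxygen. The cyclopropyl ring has three carbons and is drawn intact on both sides of the reaction.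

Now the changes. O9-Si4 breaks and O7-Si4 forms, so silicon swaps one oxygen partner for the other and keeps its hydrogen and both methyl groups. Along the chain between the two oxygens, all four bonds change order: C8-O9 rises to a double bond, C2-C8 drops to a single bond, C6-C2 rises to a double bond, and O7-C6 drops to a single bond. What is new in the product `C[C:8](=[O:9])/[CH:2]=[C:6](\[O:7][SiH:4](C)C)C1CC1`: C8 now bears a ketone oxygen beside its methyl group, and C6 bears the silylated oxygen beside its cyclopropyl group, with the alkene now at C6-C2.

Both barriers are electronic energies in the gas phase, counted from the reactant at its lowest located minimum, on geometries from B3LYP-D3(BJ)/def2-SVP. -0.6 kcal/mol: by so much this step's barrier moves from B3LYP/def2-SVP, 6.7 kcal/mol, to B3LYP-D3(BJ)/def2-SVP, 6.1 kcal/mol. Among the 100 steps of its class computed alike the median move is -0.3 kcal/mol; between -0.9 kcal/mol and +0.4 kcal/mol lie eight of ten: this step lies inside that span. Between B3LYP/def2-SVP and B3LYP-D3(BJ)/def2-SVP the class's median move is small, -0.3 kcal/mol: on a next step of this class computed alike it is the allowance that counts: 0.7 kcal/mol around the barrier at B3LYP/def2-SVP with the median added, as in eight of ten or more of these steps. For this step the sum is 6.4 kcal/mol and the barrier at B3LYP-D3(BJ)/def2-SVP 6.1 kcal/mol: 0.3 kcal/mol apart, within the allowance; taken as it is, the barrier at B3LYP/def2-SVP misses that at B3LYP-D3(BJ)/def2-SVP by 0.6 kcal/mol; this step is one of the 100 steps counted.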